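A: Read the drawing of `C[O:9][C@H:1](C=O)[CH3:5]` before anything else. C1 carries four different things: the methoxy oxygen O9, a formyl group, the hydrogen H1 and the methyl carbon C5.

B: And on the other side stand `C[O+:9]=[C:1]=C[O-]` and `[CH4:5]`. Which bonds change between the two drawings?

A: C1-C5 breaks and C1-H1 breaks, while C5-H1 forms, so methyl group and hydrogen end up as methane. O9-C1 rises to a double bond, as does the bond from C1 to the formyl carbon, while the formyl C=O drops to a single bond, and the formyl oxygen is drawn with a negative formal charge against the positive one on O9.

B: C1, H1 and C5 make a ring of three atoms at the saddle point. What would one say with the structures alone?

A: The forecaster reasoned that C1 gains no new bond and is helped only by its two neighbours. It reasoned that the oxygen lone pair and the formyl group could not pay for two lost bonds against one new bond. So it expected a very high barrier. The forecaster pictured H1 shared between the two carbons, and it expected the breaking bond to be somewhat longer than the forming one. It thought that a bond to hydrogen should lose order quickly on stretching, while the new bond should firm up only once the methyl carbon has adjusted. The forecaster concluded that C1-H1 would be further along than C5-H1.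

Bond orders (Wiberg, IAO basis) and IAO charges are ours, at B3LYP-D3(BJ)/def2-SVP on the geometries of the data set of Grambow, Pattanaik and Green, as is any energy named at that level. The saddle point and the energies at B97-D3/def2-mSVP are that set's own: electronic energies in the gas phase, each side as the set optimised it, the molecules of a side together as one complex. The set checked that the motion of the imaginary mode fits the bonds that change, and it reports no path followed down from the saddle point.

B: How long are the three bonds in the small ring?

A: The optimised saddle point has 1.36 Å for C5-H1 and 1.24 Å for C1-H1 and 2.27 Å for C1-C5 at the transition state. For reference, the same geometry set shows C1-C5 at 1.53 Å in the reactant and C1-H1 at 1.11 Å.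

B: Take the new bond to hydrogen.

A: The blind forecast of 1.38 Å for C5-H1 at the transition state is 0.02 Å longer than the calculated value and counts as a hit. For the old one: the forecast of 1.45 Å for C1-H1 is 0.21 Å longer than the calculated value.

B: How far has each bond come?

A: By bond order, C1-C5 has made 58% of its change in bond order, and C1-H1 has made 40% of its change in bond order. The forming partner: C5-H1 has made 40% of its change in bond order. Between carbon and hydrogen departure, at the transition state, C1-C5 is further along than C1-H1.

B: And the two bonds to H1 against each other?

A: The blind forecast that C1-H1 would be further along than C5-H1 at the transition state stays open: the calculation does not settle it.

B: What of the oxygen next door?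

A: The calculation finds O9-C1 with a bond order of 1.19 at the transition state.

B: Where does the saddle point stand overall?

A: The saddle point is central, with a synchronicity of 0.87 at the transition state.

B: Now the energies. How high is the climb?

A: It comes out as a 69.7 kcal/mol barrier above the reactant. On that height, the blind forecast of 92.0 kcal/mol for the barrier lies 22.3 kcal/mol over the calculated value.

B: How do the two sides compare?

A: The computed balance is a reaction energy that comes to 57.4 kcal/mol.

B: And the way back?

A: The back reaction faces a 12.3 kcal/mol reverse barrier above the products' complex.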